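`C=CC[N+:1](=[CH2:7])[O-:6].C[C:5]#[CH:4]>>C=CC[N:1]1[CH2:7][CH:4]=[C:5](C)[O:6]1`

`C=CC[N+:1](=[CH2:7])[O-:6].c1cncc([C:5]#[CH:4])c1>>C=CC[N:1]1[CH2:7][CH:4]=[C:5](c2cccnc2)[O:6]1`

The two reactions shown share their class: either one, taken from left to right as drawn, is a 1,3-dipolar cycloaddition of a nitrone to an alkyne.

The single change between the two reactions is the group on C5: a methyl group in the methyl member, a 3-pyridyl group in the 3-pyridyl member. The left-hand side of each member holds two molecules. The nitrone, the same in both, has a formal positive charge on N1, which bears a double bond to the methylene carbon C7, an allyl group and a single bond to O6, which bears a formal negative charge. The other is a terminal alkyne, its triple bond running from C4, which carries hydrogen, to C5. The right-hand side of each member holds one molecule, with a five-membered ring of N1, C7, C4, C5 and O6 and no formal charges. Two bonds form in both members: C7-C4 and O6-C5. C7-N1 drops to a single bond, and C4-C5, triple on the left-hand side, is double on the right-hand side. No pair of atoms bonded on the left-hand side is unbonded on the right-hand side. On both sides the changed group stands directly on C5, an atom whose bonds change. In the 3-pyridyl member a ring carbon of the group is bonded to C5, with the ring nitrogen further off.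

What is compared throughout is the reaction energy at B3LYP-D3(BJ)/def2-SVP in the gas phase; one definition serves both members: right-hand side less left-hand side, taken between the separate, relaxed molecules of the two sides; the four numbers rest on the structures optimised at B3LYP-D3(BJ)/def2-SVP, on which the harmonic frequencies are computed at the same level; lower means more negative or less positive, and a lower member is named only where the two differ by more than 1.0 kcal/mol; in the zero-point-corrected energy each molecule's electronic energy is raised by the zero-point energy of its harmonic vibrations.

In electronic energy the reaction energy of the methyl member is -51.6 kcal/mol and that of the 3-pyridyl member -52.5 kcal/mol; the two differ by 0.9 kcal/mol: too close to call.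

In the zero-point-corrected energy the methyl member shows a reaction energy of -47.3 kcal/mol, the 3-pyridyl member one of -48.5 kcal/mol: a difference of 1.2 kcal/mol, and the 3-pyridyl member lies lower.

On paper, the 3-pyridyl member's reaction forwards and the methyl member's backwards add up to an exchange, whose energy is the 3-pyridyl member's reaction energy less the methyl member's.

The methyl member's reaction energy shifts by +4.3 kcal/mol between electronic energy and the zero-point-corrected energy; the 3-pyridyl member's shifts by +4.0 kcal/mol; the difference was -0.9 kcal/mol and becomes -1.2 kcal/mol: a change of 0.3 kcal/mol.

For this class the count runs over 482 pairs, which draw on 461 reactions: the median sizes are 3.9 kcal/mol for the shift of a reaction energy and 0.2 kcal/mol for the change of a difference; in eight pairs out of ten the change stays at 0.4 kcal/mol or less; of 315 pairs with a lower member in electronic energy, that member is still the lower in the zero-point-corrected energy in 305, the other one in none, and the call is too close in 10; this pair was itself counted for the class.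

For one more pair from the class, take the difference as it stands in electronic energy and use that value in the zero-point-corrected energy: eight pairs out of ten stay within 0.4 kcal/mol; in 305 of the 315 ranked pairs the lower member stays the same; one reaction energy alone shifts by 3.9 kcal/mol in the median, at least double the 0.2 kcal/mol of a difference; the 0.4 kcal/mol reflects how the differences scatter, not how accurate the harmonic treatment is.

This pair's own difference changes by 0.3 kcal/mol between the two settings, within the rule's 0.4 kcal/mol; and a ranking is possible in the zero-point-corrected energy (the 3-pyridyl member lower) but not in electronic energy.

How often such an estimate holds was counted on some computed cases of the class; for further cases it may hold less often.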